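The bonds that have to be made and broken stand in the reaction as drawn, `C[Si](C)(C)C[C@@H:6]([CH:2]=[CH2:3])[O:4][C:7]#[N:8]>>C[Si](C)(C)C/[CH:6]=[CH:2]/[CH2:3][N:8]=[C:7]=[O:4]`. N8-C3 forms, and O4-C6 breaks. One bond is made and one is broken, and the other changes are changes of order between atoms that stay bonded.

As drawn, from left to right, this step is a [3,3]-sigmatropic rearrangement of an allylic cyanate or thiocyanate to an isocyanate or isothiocyanate.

What are the two molecules? The reactant `[CH2:3]=[CH:2][C@H:6](C[Si](C)(C)C)[O:4][C:7]#[N:8]` is an allylic cyanate. O4 links the cyano group, in which C7 is triple-bonded to N8, to the allylic carbon C6, and C6 is joined to the vinyl unit of C2 and C3. The product `C[Si](C)(C)C/[CH:6]=[CH:2]/[CH2:3][N:8]=[C:7]=[O:4]` is an allylic isocyanate. N8 now stands on the methylene carbon C3, and the chain N8, C7, O4 is the isocyanate group, with two double bonds at C7.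

What becomes of the bonds between atoms that stay joined? C2-C3 drops to a single bond. C6-C2 rises to a double bond. C7-O4 rises to a double bond. N8-C7 drops from a triple bond to a double bond.

Which atoms take part? At the saddle point the reacting atoms form a ring of six atoms. Going round it, they are C3, C2, C6, O4, C7 and N8, and the ring closes through N8-C3.

What do the reacting atoms carry? C6 bears one hydrogen and a trimethylsilylmethyl group: a methylene carbon joined to C6 and to silicon, with three methyl groups on the silicon. C2 bears one hydrogen, and C3 bears two. C7 bears no hydrogen and is joined to O4 and N8 alone. The silicon is the one heteroatom of the molecule outside the reacting atoms, and it stands two bonds from C6.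

What happens at C6 as drawn? In the reactant C6 is a stereocentre. In the product it is a doubly bonded carbon, and the trimethylsilylmethyl group and the methylene carbon C3 are drawn trans across C6-C2.

A bond's progress is the share made of its change in Wiberg bond order from end to end of the path; the energies, electronic, in the gas phase, at B3LYP-D3(BJ)/def2-SVP, count from the minimum at the reactant end of the path. 10.6 kcal/mol is the barrier, -29.7 kcal/mol the reaction energy. At the saddle point N8-C3 measures 2.54 Å (bond order 0.14) and O4-C6 measures 2.06 Å (bond order 0.31).

At the saddle point the two forming and breaking bonds have come 38% of their way on the mean; its class, 162 steps computed alike, has a median of 38%, with eight of ten from 34% to 41%: this step lies inside that span. Halved at the median of their reaction energies, -29.8 kcal/mol, these steps show a median of 36% at the saddle points of the more downhill half and of 40% in the other half: in this class the bonds have come less far at the saddle points of the more downhill steps; this step is of the less downhill half. The 87 classes computed alike, cut in three by their median reaction energies: in the most downhill third (-107.9 kcal/mol to -31.5 kcal/mol) the classes' saddle points lie at a median of 27%, in the middle third at 39%, in the third at the uphill end (-9.5 kcal/mol to +39.7 kcal/mol) at 51%; this step's class, at -29.8 kcal/mol, is of the middle third; for related steps textbooks know this direction, the more downhill the earlier the saddle point, as the Hammond postulate. Within 4 points of the median of this step's class: there lie eight of ten or more of its steps, and so much a next step of the class has to allow for; less far the more downhill that next step is.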